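`c1c(ccc(c1)[C@H]1[C@](CN(C1)[C:8](=O)[CH:7]1[CH2:3][CH2:4][N:2]([CH2:1][CH2:5]1)[C:9](=[O:6])C(N)=O)(c1ccc(F)cc1)C)C(O)(C(F)(F)F)C(F)(F)F`

An oxamide-type acyl group, attached through C9, and a carbonyl carbon, C8, flank the moving part of this molecule: `c1c(ccc(c1)[C@H]1[C@](CN(C1)[C:8](=O)[CH:7]1[CH2:3][CH2:4][N:2]([CH2:1][CH2:5]1)[C:9](=[O:6])C(N)=O)(c1ccc(F)cc1)C)C(O)(C(F)(F)F)C(F)(F)F`. C9 is bonded to N2 and C8 to C7, and C8 leads on to the nitrogen of a pyrrolidine, whose ring holds a fluorophenyl group and a phenyl group bearing a fluorinated alcohol. The moving atoms C5-C1-N2-C4-C3-C7 close a ring with N2 as its only nitrogen. The step is a piperidine ring leaving its chair. C8 on C7 is equatorial in the starting chair. From the chair the ring moves to a twist-boat. The energies and coordinates are those of OrbMol v2, a neural network potential.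

Before any energy was computed, the forecaster reasoned from the drawing alone. Amide resonance was taken to hold N2 almost planar, leaving a chair flattened at that end, with torsions about N2 already partly eased and the twist-boat penalty a little under that of cyclohexane. The strain between the planar acyl group and the equatorial hydrogens on C1 and C4 was judged modest and little changed by twisting, though the twist form might relieve some of it. C8 was thought comfortable at the start, and in the twist-boat it was pictured in an isoclinal or pseudo-equatorial position at little cost, with the pyrrolidine unit pointing away and its aryl groups as spectators. A faint gain was allowed in the gas phase, from long-range attraction between the dipoles of the C8 carbonyl and the primary amide of the oxamide. The barrier itself was assigned to half-chair-like eclipsing around C3-C7 and C5-C7, slightly below the cyclohexane value. On that reading the forecaster committed to one figure for the barrier and another for the end state.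

The zero is the starting form, in gas-phase electronic energy. The path from the chair crosses a 6.8 kcal/mol barrier. The path was traced from one initial conformer. The second minimum sits 3.3 kcal/mol above the first. From there the ring faces a barrier of 3.5 kcal/mol for the way back. The potential imitates ωB97M-V with def2-TZVPD. The geometry along the same path completes the picture. The total pucker of the ring moves from 0.57 Å through 0.61 Å in the transition structure to 0.77 Å. The total of the bond angles around N2 is about 360° in the chair, 360° in the transition state and about 360° in the twist-boat. The departure from flat about N2-C9 is about 0° at the transition state. Other ways out of this chair, and the other chair, were not computed.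

The forecast can now be set beside these energies. On the barrier the forecaster offered 10.0 kcal/mol, which is 3.2 kcal/mol too high. On the end minus the start the forecaster named 5.0 kcal/mol, which is 1.7 kcal/mol too high.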